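The reaction as drawn is `C[C:1]1(C)N[C:6](=[O:8])O[C:7]1(O)[OH:4]>>C[C:1]1(C)N[C:6]1(O[C:7](O)=[O:4])[OH:8]`. This step is classed by the bonds that change in it: a carbon-carbon bond forms, a hydrogen-oxygen bond forms, a carbon-carbon bond breaks, a hydrogen-oxygen bond breaks, a carbon-oxygen single bond becomes a double bond and a carbon-oxygen double bond becomes a single bond; the other members are steps that start from one molecule, taken from two public data sets and computed anew, that share this pattern. Membership goes by the changing bonds and by which of them share an atom, not by what else the molecule bears; the largest member has 10 non-hydrogen atoms.

The bonds to be made are C1-C6 and O8-H4, and the bonds to be broken are C1-C7 and O4-H4. In the same step C7-O4 rises to a double bond and C6-O8 drops to a single bond. The reactant is a cyclic carbamate, a five-membered ring of C1, the ring nitrogen with its one hydrogen, C6, the ring oxygen and C7. C1 bears two methyl groups. C6 is the carbonyl carbon, with O8 as its doubly bonded oxygen, and it stands between the ring nitrogen and the ring oxygen. C7 bears two hydroxyl groups as well as the ring oxygen, and O4 with H4 is one of those hydroxyl groups. At the saddle point C1, C6, O8, H4, O4 and C7 form the ring of six reacting atoms. New in the product is a three-membered ring of C1, C6 and the nitrogen, closed by C1-C6, which joins the carbon with the two methyl groups to the former carbonyl carbon. C6 now bears O8 as a hydroxyl group with the former H4, and the former ring oxygen links it to C7. C7 is now the carbon of a carbonic acid monoester, with O4 as its doubly bonded oxygen and one hydroxyl group.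

In this class one molecule passes through the saddle point; its barriers here are measured from the minimum at the reactant end of the path, at B3LYP-D3(BJ)/def2-SVP, gas phase, on that level's own geometries and harmonic frequencies. Vibrations keep half a quantum each even at absolute zero: the zero-point energy; its change on the way to the saddle point goes into the barrier. This step's barrier: 86.8 kcal/mol in electronic energy, 84.0 kcal/mol with zero-point energy; the correction is -2.8 kcal/mol. In the 162 steps counted for this class the median correction is -3.3 kcal/mol, four in five from -4.6 kcal/mol to -2.2 kcal/mol; this step's correction lies inside that range. A margin of 1.3 kcal/mol around the electronic barrier less 3.3 kcal/mol took in at least four in five of these steps: keep it for a further step. The rule's answer for this step is 83.5 kcal/mol, the calculated barrier 84.0 kcal/mol; they part by 0.5 kcal/mol: inside the margin.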